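`[CH2:6]([N:2]([C:3](=[O:1])[c:5]1ccccc1)[CH2:4]C1CC1)CCN1CCN(CC1)c1ccccn1`

The part that moves here is the bond C3-N2, which joins the carbonyl carbon to the amide nitrogen. `[CH2:6]([N:2]([C:3](=[O:1])[c:5]1ccccc1)[CH2:4]C1CC1)CCN1CCN(CC1)c1ccccn1` On C3 sits a phenyl ring, attached through C5. N2 carries C4, the methylene of a cyclopropylmethyl group, and C6, the first methylene of a propyl chain that ends on a piperazine ring, with a pyridine ring on the far nitrogen of that piperazine. What kind of step is this? The step is a turn around the carbon-nitrogen bond of a tertiary amide. Start and end are drawn alike. A neural network potential named OrbMol v2 produced energies and geometries.

The forecaster, with only the drawing in hand, reasoned that the nitrogen lone pair fed into the carbonyl and gave C3-N2 partial double-bond character, and that turning the bond had to break this donation. The saddle point, it judged, would hold that lone pair roughly perpendicular to the carbonyl pi system, with N2 pyramidalised. It placed the barrier below that of a simple dialkyl amide, for the phenyl ring competed weakly with nitrogen for the carbonyl. Weightier, in its view, was the crowding of the ring by the two long groups on N2, which strained the planar minimum and eased at the saddle point. The isolated molecule also gave a polar planar amide no extra stabilisation, which pulled the figure down again. C4 and C6 both joined N2 through methylene groups, so it took the two rotamers to be almost equal in energy, with any weak folding of the chain toward the ring counting for little. It then pictured the axis stretching to the length of a nearly single bond from carbonyl carbon to pyramidal nitrogen.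

What does the nitrogen do on the way over? At the outset the angle sum at N2 is 359°, at the top about 330°, at the finish 358°. How does the axis answer? C3-N2 passes from 1.36 Å through 1.44 Å at the top to 1.36 Å. On the axis at the saddle point the forecaster offered 1.45 Å, which is 0.01 Å too long. C3-C5 passes from 1.50 Å through 1.49 Å at the top to 1.50 Å. C3-O1 goes from 1.22 Å at the outset to 1.21 Å at the top and to 1.22 Å at the finish. Which groups trade places? The side of O1 is held by C6 at the outset and by C4 at the finish. The dihedral angle O1-C3-N2-C6 reads 65° at the top, against about 5° at the outset and about -160° at the finish. The dihedral angle O1-C3-N2-C4 is about -165° at the outset, -58° at the top and about 5° at the finish. At the top both groups on N2 lean toward O1, one on each face of the carbonyl plane. What else moves? A turn about C3-C5 comes with the motion, and a turn about N2-C4 comes with the motion. The potential was trained to match ωB97M-V in def2-TZVPD. Now for the energies. The measure is gas-phase electronic energy, from the first minimum. The path demands a climb of 12.5 kcal/mol to the saddle point. One starting conformer underlies the barrier. End minus start comes to 0.8 kcal/mol, and the two count as level. Just one of the two paths over the top was followed. For the barrier the guess was 13.5 kcal/mol, 1.0 kcal/mol too high.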